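Five atoms make up the ring in which the bonds change in `[N-:4]=[N+:8]=[O:2].C1CC1[CH:5]=[CH2:3]>>C1CC1[C@@H:5]1[N:4]=[N:8][O:2][CH2:3]1`: O2, N8 and N4 of one molecule, C3 and C5 of the other. The three-atom molecule is nitrous oxide, drawn with a negative formal charge on the terminal nitrogen N4, a positive one on the central nitrogen N8, and the oxygen O2 at the other end of the chain. The other molecule is vinylcyclopropane: C3 is the terminal methylene carbon of its alkene, and C5, the inner alkene carbon, bears one hydrogen and the cyclopropyl group. A new bond closes at each end of the chain: O2-C3 forms at the oxygen end, and N4-C5 forms at the nitrogen end. O2-N8 drops to a single bond and C3-C5 drops to a single bond; each is drawn double in its reactant. What is new in the product is a five-membered ring, free of formal charges, with a nitrogen-nitrogen double bond, and its carbon that bears the cyclopropyl group is a stereocentre.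

A card (the numbers of one class's reactions, counted together) of this reaction's class rests on 33 reactions that we have computed ourselves; each is, as drawn, a 1,3-dipolar cycloaddition of nitrous oxide to an alkene; they all pair nitrous oxide with N-allylmaleimide, or a monosubstituted or 1,1-disubstituted alkene; the card takes, of each reaction, the path that bonds the substituted carbon of the alkene to the nitrogen end of the dipole. At ωB97M-V/def2-TZVP//B3LYP-D3(BJ)/def2-SVP in the gas phase, all energies are electronic; a barrier counts from the separated molecules. The card's median barrier is 28.8 kcal/mol, and eight of ten of its barriers lie between 27.2 kcal/mol and 31.8 kcal/mol. The card checks itself: one member is left out and estimated by the median of the rest, and so each in turn; the mean miss is 1.6 kcal/mol, and for 73% of the members the estimate comes within two kcal/mol. The estimate for this reaction is 28.8 kcal/mol: the median of the members beside it. This reaction's barrier from the calculation itself is 29.7 kcal/mol. This barrier lies inside the span in which eight of ten of the card's barriers lie. The estimate is 0.9 kcal/mol too low; this miss is smaller than the card's mean error, 1.6 kcal/mol. At the saddle point, for O2-C3 the card's middle eight tenths run from 1.97 Å to 2.07 Å, the card's estimate is 2.01 Å, the calculated length 2.04 Å; for N4-C5 the card's middle eight tenths run from 2.02 Å to 2.07 Å, the card's estimate is 2.05 Å, the calculated length 2.03 Å.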